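Which groups sit at the reacting atoms of `COC[C:5](=[CH2:6])[N-:1][N+:4]#[C:3]C>>COC[C:5]1=[N:1][N:4]=[C:3](C)[CH2:6]1`? C3 carries a methyl group and is triple-bonded to N4. C6 is a terminal methylene, double-bonded to C5, and C5 bears a methoxymethyl group as well as N1.

The step drawn here, read from left to right, is a 1,5-electrocyclisation of an N-vinyl nitrile imine.

What is each molecule? The reactant is an open chain with two formal charges, negative on N1 and positive on N4. The product is a neutral five-membered ring.

Which bond is new? C3-C6 forms, and it closes the ring.

Which bonds are gone? No pair of atoms loses its bond outright. C5-C6 drops to a single bond, N1-C5 rises to a double bond, and C3-N4, triple in the reactant, is a double bond in the product.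

All energies are electronic energies in the gas phase; the two levels differ in how the energy is computed, not in the structures: the geometries are those of B3LYP-D3(BJ)/def2-SVP; each reaction energy is taken between the reactant and the product, each at its lowest located minimum. This step's reaction energy is -44.9 kcal/mol at M06-2X/def2-TZVP and -50.7 kcal/mol at ωB97M-V/def2-TZVP; that is a shift of -5.8 kcal/mol. Among the 133 steps counted for this class, the same change of level shifts the reaction energy by -5.8 kcal/mol in the median, by -6.5 kcal/mol to -5.1 kcal/mol in eight of ten; among those counted, this step lies inside that span. On a further step of the class, the reaction energy at ωB97M-V/def2-TZVP is estimated as the one at M06-2X/def2-TZVP less 5.8 kcal/mol; 0.7 kcal/mol is the margin, as far as that span reaches from the median; the margin tells how well the one level can stand in for the other in this class, not how accurate either is. Worked on this step, -44.9 kcal/mol less 5.8 kcal/mol makes -50.7 kcal/mol: the value at ωB97M-V/def2-TZVP, to the tenth.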